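I start with what the forecaster had. It saw the two drawn molecules, the list of bonds that change, the shape of the transition state, and the question. It saw no computed number.

Let me lay out the structures myself. Partner A is `[CH2:2]=[CH:3]/[CH:8]=[CH:9]/Cl`, which bears C2, C3, C8 and C9, and partner B is `O=C/[CH:4]=[CH:1]/Cl`, which bears C1 and C4. The whole change is `Cl/[CH:9]=[CH:8]/[CH:3]=[CH2:2].O=C/[CH:4]=[CH:1]/Cl>>O=C[C@@H:4]1[CH2:2][CH:3]=[CH:8][C@@H:9](Cl)[C@H:1]1Cl`. Two new bonds appear, C2-C4 forms and C9-C1 forms. That closes a ring of six atoms in the product. C3-C8 rises to a double bond. C2-C3 drops to a single bond. C8-C9 drops to a single bond. C4-C1 drops to a single bond. C9 carries a chlorine. C1 carries a chlorine too. C4 carries the aldehyde group. The transition state is exo, with the aldehyde's carbonyl group s-cis to the reacting C4-C1 double bond.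

Now the forecaster's line of thought. The forecaster reasoned that the aldehyde group would pull electrons out of the enal, so that the four-carbon partner should donate into it. It thought the carbon at the far end of the enal from the aldehyde should be the more electrophilic one, so the bond to it should be the tighter of the two. The forecaster argued that this pairing of ends should be the mismatched one, which should push the barrier up and should bring the two lengths closer to each other. It expected the two chlorines meeting at one new bond to stretch that bond somewhat. The forecaster judged that the exo arrangement should bring no extra help, so the barrier should come out moderately high for this type. It pictured an ordinary saddle point that should be central along the path.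

On to the geometry. I take the bond at the unsubstituted end. The optimised saddle point has a C2-C4 distance of 2.36 Å at the transition state. The forecast of 2.28 Å for C2-C4 is 0.08 Å shorter than the calculated value and counts as a hit. Then the bond between the two chlorine-bearing carbons, where I find a C9-C1 distance of 2.12 Å. For this length, the forecast of 2.21 Å for C9-C1 is 0.09 Å longer than the calculated value and counts as a hit.

Next I need an energy, and a convention for it: unless something else is named, an energy here is an electronic energy at ωB97X-D/def2-TZVP on geometries from B3LYP-D3(BJ)/def2-SVP in the gas phase, and a barrier is counted from the separated molecules. The climb depends on the method, and with the saddle point and the minima on both sides kept as optimised at B3LYP-D3(BJ)/def2-SVP, the barrier in electronic energy above the separated molecules in the gas phase comes to 11.9 kcal/mol at B3LYP-D3(BJ)/def2-SVP, 23.4 kcal/mol at B3LYP/6-31G(d), 11.9 kcal/mol at B3LYP-D3(BJ)/6-31G(d), 16.6 kcal/mol at B3LYP-D3(BJ)/def2-TZVP and 21.4 kcal/mol at ωB97X-D/def2-TZVP. As to the height, the blind forecast of 23.0 kcal/mol for the barrier in electronic energy above the separated molecules at ωB97X-D/def2-TZVP//B3LYP-D3(BJ)/def2-SVP in the gas phase lies 1.6 kcal/mol over the calculated value and counts as a hit.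

The remaining question is where the saddle point sits on the way from reactants to product. A word on the measures: charges are IAO charges and bond orders are Wiberg bond orders in the IAO basis, at B3LYP-D3(BJ)/def2-SVP. I look at each new bond. C2-C4 has made 31% of its change in bond order at the transition state. C9-C1 has made 41% of its change in bond order. On average the two forming bonds stand at 36% of their change in bond order. The blind forecast that the transition state would be central does not hold: this is an early transition state.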